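`C[c:8]1o[c:5](C)[cH:2][cH:7]1.C[C:4](C1CC1)=[S:1]>>C[C@@:8]12O[C@@:5](C)([CH:2]=[CH:7]1)[S:1][C@@:4]2(C)C1CC1`

`C[c:8]1o[c:5](C)[cH:2][cH:7]1.COC[C:4](C)=[S:1]>>COC[C@:4]1(C)[C@@:8]2(C)O[C@:5](C)([CH:2]=[CH:7]2)[S:1]1`

Read from left to right, both reactions drawn here are of one class: each is a hetero-Diels-Alder reaction of a diene with a thiocarbonyl compound.

The one change between the two drawings stands on C4, the thiocarbonyl carbon: the cyclopropyl member has a cyclopropyl group there, the methoxymethyl member a methoxymethyl group. Each thiocarbonyl partner also has a methyl group on C4, and in each C4 is double-bonded to S1. The other partner is identical in both reactions: a furan, a ring of five atoms made of one oxygen and four carbons, with a methyl group on each of the two ring carbons next to the oxygen, C8 and C5. Its two double bonds are C8-C7 and C2-C5. In both reactions two bonds form, C8-C4 and C5-S1. C4-S1 drops to a single bond, C8-C7 and C2-C5 each drop to a single bond, and C7-C2 rises to a double bond. The changed group is attached directly to C4, an atom that gains a new bond; in the methoxymethyl group, a methylene carbon separates the oxygen from C4. Each product is a bridged bicycle: the furan oxygen spans C8 and C5, and a ring of six atoms runs through C8, C7, C2, C5, S1 and C4.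

At 1.0 kcal/mol or less a gap counts as too close to call; electronic energy and the level B3LYP-D3(BJ)/def2-SVP apply to every barrier here; for either member a barrier is the height above the separated molecules; the energies in both media rest on the geometries optimised in the gas phase.

For the cyclopropyl member the barrier in the gas phase is 11.0 kcal/mol, for the methoxymethyl member it is 6.9 kcal/mol; between the two lies a gap of 4.1 kcal/mol, the methoxymethyl member being the lower.

The cyclopropyl member comes to a barrier of 11.7 kcal/mol in a conductor-like polarizable continuum model of acetonitrile, the methoxymethyl member to one of 6.8 kcal/mol: the two lie 4.9 kcal/mol apart, and the methoxymethyl member has the lower barrier.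

The cyclopropyl member's barrier moves by +0.7 kcal/mol from the gas phase to the conductor-like model of acetonitrile, the methoxymethyl member's by -0.1 kcal/mol; the methoxymethyl member's barrier less the cyclopropyl member's makes a gap of -4.1 kcal/mol before the change and of -4.9 kcal/mol after, a move of 0.8 kcal/mol.

Over 80 counted pairs, made of 107 reactions of this class, barriers move by 0.8 kcal/mol in the median, gaps by 0.4 kcal/mol, each taken without its sign; in eight of ten pairs the gap moves by 0.7 kcal/mol at most; of the 57 pairs whose gap is called in the gas phase, the order in the conductor-like model of acetonitrile is the same in 55, the reverse in none and too close to call in 2; the class's count takes in this pair too.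

If a further pair of this class is in question, carry the gap over from the gas phase to the conductor-like model of acetonitrile unchanged and allow 0.7 kcal/mol, which covers eight cases of ten; a barrier by itself moves by 0.8 kcal/mol in the median, at least twice as far as a gap (0.4 kcal/mol); how true the continuum model is lies outside these numbers.

Worked on this pair: a move of 0.8 kcal/mol, beyond the allowance of 0.7 kcal/mol; the order of the two holds, with the methoxymethyl member the lower in the gas phase as in the conductor-like model of acetonitrile.

How often such an estimate holds was counted on some computed cases of the class; for further cases it may hold less often.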